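Notes to self on the fragmentation of `[H]/[N:7]=[C:9](\C)[CH:6](O)[CH2:8]C`. The forecaster's first thought was that the five reacting atoms would have to close a tight ring for a hydrogen shift. It reasoned that such a ring should be an awkward arrangement for handing H8 over.

What the drawing shows, for my own orientation. The labelled reaction is `[H]/[N:7]=[C:9](\C)[CH:6](O)[CH2:8]C>>C/[CH:8]=[CH:6]/O.C[C-:9]=[NH2+:7]`. In the reactant, C9 is the imine carbon, doubly bonded to N7 and carrying a methyl group. C6 bears the hydroxyl group and sits between C9 and C8. C8 carries H8 and a methyl group. Between reactant and products, N7-H8 forms, C6-C9 breaks and C8-H8 breaks. The products are the enol `C/C=C/O` and the fragment `C[C-:9]=[NH2+:7]`, drawn with a negative formal charge on C9 and a positive one on N7.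

Now the rest of the reasoning. The forecaster thought the enol fragment would be ordinary. It reasoned that the other fragment should be read as a divalent carbon next to an amino group. The forecaster argued that donation from nitrogen would help such a carbon only somewhat, so the product side was expected to be costly. The forecaster concluded that the transition state should look like the products, with C6-C9 expected to be stretched a good deal and H8 expected to sit closer to N7 than to C8. It reasoned that the barrier should be high, and that it would exceed the cost of the products only by a small margin, since the forecaster thought not much extra would remain to pay once the fragments were nearly formed.

Bond orders (Wiberg, IAO basis) and IAO charges are ours, at B3LYP-D3(BJ)/def2-SVP on the geometries of the RGD1 data set. The saddle point and the energies are that set's own: electronic energies at B3LYP-D3/TZVP in the gas phase, each side as the set optimised it, each molecule on its own. The set assigned the saddle point to this reaction with a trained classifier, and it reports no path followed from it at a DFT level.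

Geometry of the five-membered ring of reacting atoms comes before the energies. For the carbon-carbon bond that breaks, the optimised saddle point has a C6-C9 distance of 2.10 Å at the transition state. The forecast of 2.15 Å for C6-C9 was 0.05 Å too long, which counts as a hit. For the hydrogen's old bond, the same structure shows a C8-H8 distance of 1.71 Å. On that length, the forecast of 1.45 Å for C8-H8 was 0.26 Å too short. The new bond to nitrogen appears as an N7-H8 distance of 1.13 Å.

Next question: how far has each bond come in bond-order terms? For the two bonds to H8: C8-H8 has made 75% of its change in bond order, and N7-H8 has made 72% of its change in bond order. C8-H8 and N7-H8 are about equally far along at the transition state. For the carbon-carbon cleavage, C6-C9 has made 55% of its change in bond order at the transition state. Worth noting side by side: the bond order of C6-C9 at the transition state, 0.43, is larger than that of C8-H8, 0.23. The enol's carbon-carbon bond shows up as C6-C8 with a bond order of 1.40 at the transition state. Over the set, the three forming and breaking bonds have made 67% of their change in bond order on average. Where the saddle point sits between the two sides: the blind forecast that the transition state would be late holds: the saddle point is late.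

Energies. The calculation gives a 60.6 kcal/mol reaction energy. Seen from the other direction, there is a 14.8 kcal/mol reverse barrier above the separate products. At this level, that margin over the separate products is larger than the small one the forecaster expected. The forward climb comes out as a barrier of 75.3 kcal/mol above the reactant. Regarding this height, the blind forecast of 58.0 kcal/mol for the barrier was 17.3 kcal/mol too low.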